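The case discussed here is the fragmentation of `C=CC/C(O)=C/N`, written with labels as `N/[CH:9]=[C:1](\O)[CH2:7][CH:6]=[CH2:3]`. Read as drawn, the reactant holds two carbon-carbon double bonds. One joins C9 and C1: C9 bears an amino group and the hydrogen H9, while C1 bears a hydroxyl group and the methylene carbon C7. The other is the terminal double bond between C6 and C3, and C6 is joined to C7. C7 thus links the two unsaturated parts of the chain.

The products are `C=CC` and `NC#CO`, with labels `[CH3:3][CH:6]=[CH2:7]` and `N[C:9]#[C:1]O`. Comparing the two sides of the equation gives the list of changes. C3-H9 forms. H9-C9 breaks. C7-C1 breaks, and this is the cleavage that separates the two fragments. In the drawn structures C1-C9 rises to a triple bond, C6-C7 rises to a double bond, and C3-C6 drops to a single bond. The atoms involved, namely C9, H9, C3, C6, C7 and C1, close a ring of six atoms at the transition state, so the hydrogen passes from one end of the chain to the other across that ring.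

Three questions remain open once the structures have been read. Where along the path does the transition state lie? Do the three bonds that form or break change together or one after the other? How high is the barrier?

Two conventions are needed for what comes next. For the electronic description, charges are IAO charges and bond orders are Wiberg bond orders in the IAO basis. For the energies, barriers are counted from the minimum at the reactant end of the path; unless something else is named they are given in electronic energy, in the gas phase, at B3LYP-D3(BJ)/def2-SVP.

The place to begin is the reactant end of the stretch, with attention to the distance between H9 and its future partner C3 and to the two bonds that are to be lost. The calculation gives that 1% into the stretch of the path in which the bonds change, the electronic energy at B3LYP-D3(BJ)/def2-SVP in the gas phase stands at 25.5 kcal/mol above the minimum at the reactant end of the path; C3-H9 is 1.90 Å long (bond order 0.04), H9-C9 is 1.08 Å long (0.89), C7-C1 is 1.60 Å long (0.95).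

On the overall form of the profile, the path has a single stage. As for the position of the saddle point, the transition state lies at 65% of the stretch of the path in which the bonds change, and judged by how far the bond changes have come, the transition state is late.

The question of sequence is taken up through the position at which each bond reaches its midpoint. According to the calculation, C7-C1 is half changed at 57% of the stretch of the path in which the bonds change, H9-C9 is half changed at 60% of that stretch, and C3-H9 is half changed at 62% of that stretch. At the saddle point itself the pairwise comparison is available for two pairs: C7-C1 and H9-C9 are about equally far along at the transition state, and at the transition state, H9-C9 and C3-H9 are about equally far along.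

The height of the saddle point comes next. The path itself yields a barrier of 79.9 kcal/mol in electronic energy above the minimum at the reactant end of the path at B3LYP-D3(BJ)/def2-SVP in the gas phase. A single-point evaluation on the same geometries gives a barrier of 87.0 kcal/mol in electronic energy above the minimum at the reactant end of the path at ωB97M-V/def2-TZVP//B3LYP-D3(BJ)/def2-SVP in the gas phase.

What remains is the product side of the saddle point, where the points of interest are the contact of H9 with C3, what is left between H9 and C9, and the separation of C7 from C1. There the calculation shows that 75% into the stretch of the path in which the bonds change, the electronic energy at B3LYP-D3(BJ)/def2-SVP in the gas phase stands at 77.6 kcal/mol above the minimum at the reactant end of the path; C3-H9 is 1.17 Å long (bond order 0.76), H9-C9 is 1.70 Å long (0.16), C7-C1 is 2.30 Å long (0.20).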